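When people quote "the barrier" of `C[C@H:1]1[C:9](=O)[CH:5]=[C:7]1c1ccc(Cl)cc1>>C/[CH:1]=[C:7](\c1ccc(Cl)cc1)[CH:5]=[C:9]=O`, which number do they actually mean?

Start with the bonds. C9-C1 breaks, and that is the one bond on the drawing that is lost outright. C7-C1 rises to a double bond and C9-C5 rises to a double bond, while C5-C7 drops to a single bond. The reactant as drawn has a four-membered ring, with the methyl group on C1 and the chlorophenyl ring on C7; the product has no such ring. As drawn, from left to right, this step is an electrocyclic ring opening of a cyclobutenone to a vinylketene.

So there is one saddle point to think about, and three questions to put to it. How high does it stand? Does that height stay put when the kind of energy changes? And from which point is it counted?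

Unless something else is named, an energy here is an electronic energy at ωB97M-V/def2-TZVP on geometries from B3LYP-D3(BJ)/def2-SVP in the gas phase, and a barrier is counted from the reactant at its lowest located minimum. On that footing, the step has a barrier of 27.9 kcal/mol in electronic energy above the reactant at its lowest located minimum at ωB97M-V/def2-TZVP//B3LYP-D3(BJ)/def2-SVP in the gas phase.

Now go through the kinds of energy one at a time. With zero-point energy included, the step has a barrier of 26.1 kcal/mol in electronic energy with zero-point energy above the reactant at its lowest located minimum at ωB97M-V/def2-TZVP//B3LYP-D3(BJ)/def2-SVP in the gas phase.

The enthalpy of activation is the difference in heat content between the transition state and the reactant. For this step the calculation finds a barrier of 26.1 kcal/mol in enthalpy above the reactant at its lowest located minimum at ωB97M-V/def2-TZVP//B3LYP-D3(BJ)/def2-SVP in the gas phase.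

Free energy comes next, and here the step has a barrier of 26.1 kcal/mol in free energy (harmonic, 1 atm) above the reactant at its lowest located minimum at ωB97M-V/def2-TZVP//B3LYP-D3(BJ)/def2-SVP in the gas phase. A different treatment of the low modes brings a barrier of 26.0 kcal/mol in free energy (low modes after Grimme, 1 atm) above the reactant at its lowest located minimum at ωB97M-V/def2-TZVP//B3LYP-D3(BJ)/def2-SVP in the gas phase.

The standard state is the remaining choice. Taken to the molar state, the step has a barrier of 26.1 kcal/mol in free energy (harmonic, 1 M) above the reactant at its lowest located minimum at ωB97M-V/def2-TZVP//B3LYP-D3(BJ)/def2-SVP in the gas phase. Both changes at once give a barrier of 26.0 kcal/mol in free energy (low modes after Grimme, 1 M) above the reactant at its lowest located minimum at ωB97M-V/def2-TZVP//B3LYP-D3(BJ)/def2-SVP in the gas phase.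

What about the zero? The end of the path offers a starting point of its own. Back in electronic energy, the step then has a barrier of 27.8 kcal/mol in electronic energy above the minimum at the reactant end of the path at ωB97M-V/def2-TZVP//B3LYP-D3(BJ)/def2-SVP in the gas phase.

And where does the step lead? The step shows a reaction energy of 3.0 kcal/mol in electronic energy between the minima at the two ends of the path at ωB97M-V/def2-TZVP//B3LYP-D3(BJ)/def2-SVP in the gas phase. The step has a reaction energy of 2.4 kcal/mol in electronic energy between the minima at the two ends of the path at B3LYP-D3(BJ)/def2-SVP in the gas phase.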